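The question is which bonds change in this step and how high its barrier stands. In `CC(C)(C)[CH2:1][C:3][N:4](C)C>>CC(C)(C)/[CH:1]=[CH:3]/[N:4](C)C`, a tert-butyl group sits on C1 and a dimethylamino group on C3. As drawn, from left to right, this step is a 1,2-shift of hydrogen in a singlet carbene.

The reactant, `C[N:4](C)[C:3][CH2:1]C(C)(C)C`, has two carbons between these two groups. C1 is a methylene carbon: it carries the tert-butyl group and two hydrogens, one of them H1, and it is bonded to C3. C3 is the carbene carbon: it has two neighbours, C1 and N4, and carries no hydrogen. N4 carries two methyl groups beside its bond to C3. The central carbon of the tert-butyl group carries three methyl groups and no hydrogen.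

The atom that changes its place is H1, and C1 and C3 are directly bonded. H1 starts on C1 and ends on C3. The H1-C1 bond breaks, and the H1-C3 bond forms. C1-C3, drawn as a single bond in the reactant, rises to a double bond. N4-C3 is drawn as a single bond on both sides of the arrow. The carbon skeleton stays as it is, and the methyl groups on N4 and on the tert-butyl group keep all their atoms. No ring is drawn on either side.

The product, `C[N:4](C)/[CH:3]=[CH:1]/C(C)(C)C`, is an isomer of the reactant. What is new in it is the C1-C3 double bond: C1 now bears the tert-butyl group and one hydrogen, C3 bears the former H1 and the dimethylamino group, and the two groups are drawn trans across that double bond.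

Electronic energies in the gas phase, barriers from the reactant at its lowest located minimum; both levels on geometries from B3LYP-D3(BJ)/def2-SVP. At B3LYP-D3(BJ)/def2-SVP this step's barrier is 29.9 kcal/mol, at ωB97M-V/def2-TZVP 32.0 kcal/mol: a move by +2.1 kcal/mol. For that change the class's median is +0.8 kcal/mol over 117 steps computed alike; eight of ten lie between -0.7 kcal/mol and +2.2 kcal/mol; this step lies inside that span. In eight of ten or more of these steps the class's median, added to the barrier at B3LYP-D3(BJ)/def2-SVP, gave the barrier at ωB97M-V/def2-TZVP to within 1.5 kcal/mol: on a next step of the class computed alike allow for that much. This step's own sum, 30.7 kcal/mol, misses its barrier at ωB97M-V/def2-TZVP by 1.3 kcal/mol: within the allowance; taken as it is, the barrier at B3LYP-D3(BJ)/def2-SVP misses that at ωB97M-V/def2-TZVP by 2.1 kcal/mol; this step is itself among the 117 steps counted.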